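What happens in this step, atom by atom, and what sits on the atoms that react?

Start with the drawing: `COC(OC)[C@@H:3]1[CH:4]=[CH:6][O:2]1>>COC(OC)/[CH:3]=[CH:4]\[CH:6]=[O:2]`. C3 carries one hydrogen and a dimethoxymethyl group, and C4 and C6 carry one hydrogen each. The step drawn here, read from left to right, is a four-electron ring opening of a 2H-oxete.

The reactant holds a four-membered ring of one oxygen and three carbons. Within it, O2 is bonded to C3 and to C6, C4 is bonded to C3, and a double bond joins C4 and C6. C3 is drawn as a stereocentre. O2-C3 breaks, and the ring is gone. No pair of atoms gets a bond that it lacked in the reactant. O2-C6 rises to a double bond, making C6 an aldehyde carbon. C6-C4 drops to a single bond. C4-C3 rises to a double bond. The product is an open-chain unsaturated aldehyde, with the dimethoxymethyl group and C6 drawn on the same side of that new double bond.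

The geometries come from B3LYP-D3(BJ)/def2-SVP and stay the same at both levels; by reaction energy is meant the difference between the reactant and the product, each at its lowest located minimum; all energies are electronic energies in the gas phase. From B3LYP-D3(BJ)/def2-SVP to B3LYP-D3(BJ)/def2-TZVP this step's reaction energy goes from -26.3 kcal/mol to -28.0 kcal/mol, a shift of -1.7 kcal/mol. Within the class, over 319 counted steps, the shift has its median at -0.9 kcal/mol; -1.8 kcal/mol to -0.1 kcal/mol holds eight of ten; among those counted, this step lies inside that span. Given a further step of the class, take 0.9 kcal/mol off the value at B3LYP-D3(BJ)/def2-SVP, and the result estimates its reaction energy at B3LYP-D3(BJ)/def2-TZVP, with a margin of 0.9 kcal/mol, that span's farthest reach from its median; that margin is on the change of level alone. For this step the rule yields -26.3 kcal/mol less 0.9 kcal/mol, that is -27.2 kcal/mol, where B3LYP-D3(BJ)/def2-TZVP gives -28.0 kcal/mol, a gap of 0.8 kcal/mol, inside the margin.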